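`C[C:11]1=[CH:8][CH2:10][CH:4]=[C:7](c2cccc(C#N)c2)[CH2:5]1`

How high is the barrier when this ring gives off hydrogen, and how do the two hydrogen atoms leave?

Let us begin with the drawing and with what sits next to the reacting atoms. C5 and C10 are the two saturated ring carbons, and each bears a hydrogen that leaves: H5 on C5 and H10 on C10. C5 stands between C7, which carries the cyanophenyl group, and C11, which carries the methyl group. C10 stands between C8 and C4, and these two carry only hydrogen. The ring has six members, with double bonds drawn at C8-C11 and C7-C4. The step as drawn is `C[C:11]1=[CH:8][CH2:10][CH:4]=[C:7](c2cccc(C#N)c2)[CH2:5]1>>C[c:11]1[cH:8][cH:10][cH:4][c:7](-c2cccc(C#N)c2)[cH:5]1.[H][H]`. As drawn, from left to right, this step is a loss of dihydrogen from a cyclohexa-1,4-diene to an arene. In it H10-C10 and C5-H5 break and H10-H5 forms.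

What would one expect from these structures? The forecaster reasoned that six electrons would move in a closed cycle. The forecaster concluded that the step would pass through a single transition state in one stage. The forecaster argued that two strong carbon-hydrogen bonds would have to stretch before the forming bond gave much back, and it expected the barrier to come from that cost. The forecaster thought that the hydrogens would have to lift off their carbons before they came close enough to bond. The forecaster expected C5-H5 to loosen before H10-H5 formed, because C5-H5 would lie nearer the aryl group. The forecaster expected a central transition state with bond breaking and bond making both incomplete there.

Now to the path itself. Energies are given in electronic energy at B3LYP-D3(BJ)/def2-SVP in the gas phase, unless something else is named, and a barrier is counted from the minimum at the reactant end of the path. By bond order is meant the Wiberg bond order in the IAO basis, by charge the IAO charge. Take the three bonds H10-H5, H10-C10 and C5-H5: 1% into the stretch of the path in which the bonds change, the electronic energy at B3LYP-D3(BJ)/def2-SVP in the gas phase stands at 20.9 kcal/mol above the minimum at the reactant end of the path; H10-H5 is 1.62 Å long (bond order 0.04), H10-C10 is 1.15 Å long (0.86), C5-H5 is 1.15 Å long (0.87).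

Where does the transition state lie? The transition state lies at 35% of the stretch of the path in which the bonds change. The blind forecast that the transition state would be central holds: judged by how far the bond changes have come, the transition state is central. The climb to that point is a barrier in electronic energy above the minimum at the reactant end of the path at B3LYP-D3(BJ)/def2-SVP in the gas phase that comes to 46.5 kcal/mol. Beside it stands a barrier in electronic energy above the minimum at the reactant end of the path at ωB97M-V/def2-TZVP//B3LYP-D3(BJ)/def2-SVP in the gas phase that comes to 50.1 kcal/mol. On the height, the blind forecast of 43.0 kcal/mol for the barrier in electronic energy above the minimum at the reactant end of the path at B3LYP-D3(BJ)/def2-SVP in the gas phase came out 3.5 kcal/mol too low.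

Do the bonds change together or one after the other? Along the path H10-C10 and C5-H5 change together, and H10-C10 and C5-H5 are about equally far along at the transition state. As for the shape of the path, the blind forecast that the path would run in one stage holds: along the path the bonds change in one stage. The forecast that C5-H5 would change before H10-H5 along the path stays open: the calculation does not settle it.

Return to H10-H5, H10-C10 and C5-H5: 95% into the stretch of the path in which the bonds change, the electronic energy at B3LYP-D3(BJ)/def2-SVP in the gas phase stands at 22.8 kcal/mol above the minimum at the reactant end of the path; H10-H5 is 0.77 Å long (bond order 0.93), H10-C10 is 2.11 Å long (0.05), C5-H5 is 2.09 Å long (0.05). At 95% of that stretch the path is not yet at its end: the energy there lies 24.2 kcal/mol above the minimum at the product end of the path. The step comes with a reaction energy of -1.4 kcal/mol in electronic energy between the minima at the two ends of the path at B3LYP-D3(BJ)/def2-SVP in the gas phase.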